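On the page stand a tetrazine, the substrate, and the norbornene: `C[c:4]1[n:1][n:8][c:11](-c2ccc(C(=O)Nc3c(C4=NCCCN4)cnn3-c3ccc(Cl)cc3)cc2)[n:5][n:3]1.C1C[C@@H]2C[C@H]1[CH:6]=[CH:10]2>>C[C@:4]12[N:1]=[N:8][C@:11](c3ccc(C(=O)Nc4c(C5=NCCCN5)cnn4-c4ccc(Cl)cc4)cc3)([N:5]=[N:3]1)[C@@H:6]1[C@H]3CC[C@H](C3)[C@H:10]21`. The forecaster's first thought was that the four ring nitrogens should make the ring a strong acceptor with a low-lying empty orbital. The forecaster saw the structures, the changing bonds, the method and what was asked, but no number.

As drawn, the step is a cycloaddition of an alkene to a tetrazine, as far as the bicycle that still holds nitrogen. In the substrate, C4 carries the methyl group and sits between N1 and N3. C11 carries the aryl group and sits between N8 and N5. C6 and C10 are the alkene carbons of the norbornene. C11-C6 and C4-C10 form, and C6-C10 drops to a single bond. N1-N8 and N5-N3 each rise to a double bond. In the product, C4 and C11 are bridgehead carbons joined through two nitrogen-nitrogen double bonds.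

The forecaster reasoned that the alkene needed little distortion to react because it was already pyramidalised. It judged the methyl group on C4 a mild donor that should slightly deactivate the ring. It judged the aryl group on C11 a mild acceptor overall. The forecaster concluded that this should be a moderately reactive tetrazine.

The forecaster expected the two forming bonds to differ in length because the two ring carbons differed. It reasoned that the small methyl group on C4 would let the alkene come closer there. It reasoned that the aryl ring on C11 would lose part of its conjugation as C11 pyramidalised. It also reasoned that a faster C4-C10 would send charge and spin density toward C11 for the aryl group to stabilise. The forecaster expected C4-C10 to be the shorter forming bond and C11-C6 the longer one.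

Now the energies. The measure is gas-phase electronic energy, from the separated molecules. A neural network potential named OrbMol v2 produced the structures and energies. The potential was trained to match ωB97M-V/def2-TZVPD. A small network taught on like steps at the potential's target DFT level corrected geometries and energies alike.

The step has an 8.3 kcal/mol barrier. The blind forecast of 9.0 kcal/mol for the barrier turned out 0.7 kcal/mol too high. The bicycle on the right of the drawing comes with an energy of reaction of -28.8 kcal/mol, between the separate, relaxed molecules of the two sides. A single starting conformer underlies the barrier.

Next is the shape of the transition state, bond by bond. Bond orders (Wiberg) and charges come from GFN2-xTB. Around C11 the ring shows an N8-C11 bond order of 1.21 at the transition state and a C11-N5 bond order of 1.25. Around C4 it shows a C4-N1 bond order of 1.22 and a C4-N3 bond order of 1.25. The two nitrogen-nitrogen bonds carry an N1-N8 bond order of 1.56 and an N5-N3 bond order of 1.51. The alkene bond stands at a C6-C10 bond order of 1.52, and the two new bonds carry a C11-C6 bond order of 0.27 and a C4-C10 bond order of 0.30. On charge, the substrate has taken up electron density at the saddle point, and the norbornene has given up electron density at the saddle point.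

For comparison, the product has C11-C6 measuring 1.56 Å in the path's last minimum and C4-C10 at 1.55 Å at the product end. The optimised transition state has C4-C10 measuring 2.15 Å. The forecast of 2.17 Å for C4-C10 came out 0.02 Å too long. The partner bond comes next: C11-C6 at the saddle point, 2.19 Å, is longer than C4-C10, 2.15 Å. The blind forecast of 2.30 Å for C11-C6 at the saddle lay 0.11 Å too long.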